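`C[C@:8]1(c2ccco2)[CH:1]=[CH:3][C:5]1=O`

I start with the bonds. One bond has to break, C5-C8, and none has to form. Here is the step as drawn: `C[C@:8]1(c2ccco2)[CH:1]=[CH:3][C:5]1=O>>C/[C:8](c1ccco1)=[CH:1]\[CH:3]=[C:5]=O`. As drawn, from left to right, this step is an electrocyclic ring opening of a cyclobutenone to a vinylketene.

I read the left side atom by atom. C8 carries the methyl group and the furan ring. The four-membered ring runs through C8, C1, C3 and C5. C5 carries the carbonyl oxygen, and C1 and C3 share the ring's double bond. C5-C8 breaks, so the ring opens. Now the right side. C1-C8 rises to a double bond. C3-C1 drops to a single bond. C5-C3 rises to a double bond. C5 now has double bonds to C3 and to oxygen.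

I fix the structures now. The saddle point and the minima on both sides were optimised at B3LYP-D3(BJ)/def2-SVP. Every other level is a single point on those structures. So I have three questions. How high is the barrier at the geometry's own level? What does B3LYP-D3(BJ)/6-31G(d) give? What does M06-2X/def2-TZVP give?

One convention comes here: read every energy as electronic energy at B3LYP-D3(BJ)/def2-SVP in the gas phase unless the sentence names something else, and every barrier as measured from the minimum at the reactant end of the path.

I begin with the geometry's own level. The ring opening faces a barrier in electronic energy above the minimum at the reactant end of the path at B3LYP-D3(BJ)/def2-SVP in the gas phase that comes to 20.8 kcal/mol. Next I change the basis set. On the same structures, the ring opening faces a barrier in electronic energy above the minimum at the reactant end of the path at B3LYP-D3(BJ)/6-31G(d)//B3LYP-D3(BJ)/def2-SVP in the gas phase that comes to 20.7 kcal/mol. The third level has a different functional and a different basis set. Here the saddle point stands at a barrier in electronic energy above the minimum at the reactant end of the path at M06-2X/def2-TZVP//B3LYP-D3(BJ)/def2-SVP in the gas phase that comes to 24.6 kcal/mol.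

Where does the path end relative to its start? I keep the same order of levels. The step carries a -10.8 kcal/mol reaction energy in electronic energy between the minima at the two ends of the path at B3LYP-D3(BJ)/def2-SVP in the gas phase. With the second basis set, I write down a -9.5 kcal/mol reaction energy in electronic energy between the minima at the two ends of the path at B3LYP-D3(BJ)/6-31G(d)//B3LYP-D3(BJ)/def2-SVP in the gas phase. The third level gives the step a -9.3 kcal/mol reaction energy in electronic energy between the minima at the two ends of the path at M06-2X/def2-TZVP//B3LYP-D3(BJ)/def2-SVP in the gas phase.

How far does each barrier lie from the one at the geometry's own level? I take the second basis set now. Going from B3LYP-D3(BJ)/def2-SVP to B3LYP-D3(BJ)/6-31G(d)//B3LYP-D3(BJ)/def2-SVP, in electronic energy in the gas phase, moves the barrier, counted from the minimum at the reactant end of the path, by 0.1 kcal/mol, which counts as about the same. I close with the third level: going from B3LYP-D3(BJ)/def2-SVP to M06-2X/def2-TZVP//B3LYP-D3(BJ)/def2-SVP, in electronic energy in the gas phase, raises the barrier, counted from the minimum at the reactant end of the path, by 3.8 kcal/mol.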